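In `C[C@@H:8]1[CH:9]=[C:1](Cl)[CH2:7][C:2](=O)[O:3]1>>C/[CH:8]=[CH:9]/[C:1](Cl)=[CH2:7].O=[C:2]=[O:3]`, a methyl group sits on C8, a chlorine on C1 and a carbonyl oxygen on C2. As drawn, from left to right, this step is a retro-hetero-Diels-Alder loss of carbon dioxide from a 3,6-dihydro-2-pyranone to a diene.

The starting molecule is a six-membered ring of five carbons and one oxygen. Around the ring, O3 is bonded to C2, C2 to the methylene carbon C7, C7 to C1, C1 by a double bond to C9, and C9 to C8, the carbon that carries O3. C8 also bears one hydrogen and is drawn with a set configuration. The product side holds two molecules: the chlorinated diene `[CH2:7]=[C:1](Cl)/[CH:9]=[CH:8]/C` and carbon dioxide `O=[C:2]=[O:3]`. C7-C2 breaks and C8-O3 breaks. C7-C1 rises to a double bond, and C9-C8 rises to a double bond, while C1-C9 drops to a single bond. O3-C2 rises to a double bond, with C2 at the centre of carbon dioxide. In the diene, C7 is the methylene end, and the methyl group on C8 is drawn trans to C1 across the C9-C8 double bond.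

Both levels are run on one set of geometries, from B3LYP-D3(BJ)/def2-SVP; by reaction energy is meant the difference between the separate, relaxed molecules of the two sides; the energies are electronic, in the gas phase. At B3LYP/def2-SVP this step's reaction energy is -2.8 kcal/mol; at B3LYP-D3(BJ)/def2-SVP it is 1.8 kcal/mol; that is a shift of +4.6 kcal/mol; so the reaction energy changes sign with the level. Among the 492 steps counted for this class, the shift has a median of +4.3 kcal/mol, eight of ten from +3.6 kcal/mol to +5.9 kcal/mol; among those counted, this step lies inside that span. On a further step of the class, the class's rule gives that step's reaction energy at B3LYP-D3(BJ)/def2-SVP as the one at B3LYP/def2-SVP plus 4.3 kcal/mol, usually to within 1.6 kcal/mol, as far as that span reaches from the median; the margin tells how well the one level can stand in for the other in this class, not how accurate either is. This step by the rule: -2.8 kcal/mol plus 4.3 kcal/mol comes to 1.5 kcal/mol; at B3LYP-D3(BJ)/def2-SVP the calculation gives 1.8 kcal/mol, 0.3 kcal/mol away, inside the margin.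

How often such an estimate holds was counted on some computed cases of the class; for further cases it may hold less often.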